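`O=c1o[cH:8][c:6](-c2ccccc2)[cH:2][cH:3]1.CS[C:7]#[CH:5]>>CS[C:7]1=[CH:5][C@@H:8]2OC(=O)[C@H:3]1[CH:2]=[C:6]2c1ccccc1`

`O=c1o[cH:8][c:6](-c2ccccc2)[cH:2][cH:3]1.[CH:7]#[CH:5]>>O=C1O[C@H:8]2[C:6](c3ccccc3)=[CH:2][C@@H:3]1[CH:7]=[CH:5]2`

As drawn, from left to right, either reaction is a Diels-Alder reaction of a 2-pyrone with an alkyne.

One change separates the two drawings: the group on C7. In the methylthio member C7 carries a methylthio group, bonded through its sulfur; in the hydrogen member C7 carries a plain hydrogen. The rest of the two drawings is the same, so the bonds get told once here.

The shared molecule is a pyrone with a phenyl group: a six-membered ring of the carbonyl carbon, the ring oxygen, C8, C6, C2 and C3, with the phenyl on C6. Its diene runs C3, C2, C6, C8, and its ends are C3 and C8. The partner is an alkyne, C7 triple-bonded to C5, and C5 carries a hydrogen in both members. In the hydrogen member that alkyne is acetylene.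

Two bonds form: C3-C7 and C8-C5. Nothing breaks as drawn. C2-C6 rises to a double bond, C3-C2 and C6-C8 each drop to a single bond, and C7-C5 goes from triple to double.

So the changed group sits right on a reacting atom: C7 gains a bond to C3.

Each product is a bridged bicyclic lactone. C3 and C8 are the bridgeheads, and three two-atom bridges link them: C2 and C6, with the phenyl on C6; C7 and C5, with the methylthio group or the hydrogen on C7; and the carbonyl carbon with the ring oxygen.

Electronic energy and the level B3LYP-D3(BJ)/def2-SVP hold for every barrier here; at 1.0 kcal/mol or less a gap counts as too close to call; both members' barriers are counted from the separated molecules; the energies in both media rest on the geometries optimised in the gas phase. The methylthio member's barrier stands at 13.4 kcal/mol and the hydrogen member's at 17.6 kcal/mol in the gas phase; the gap is 4.2 kcal/mol, and the lower barrier is the methylthio member's. In a conductor-like polarizable continuum model of toluene, the methylthio member has a barrier of 13.6 kcal/mol and the hydrogen member one of 18.1 kcal/mol; the methylthio member's is the lower by 4.5 kcal/mol. The methylthio member's barrier moves by +0.2 kcal/mol from the gas phase to the conductor-like model of toluene, the hydrogen member's by +0.5 kcal/mol: the gap (the hydrogen member's barrier less the methylthio member's) goes from +4.2 kcal/mol to +4.5 kcal/mol and so moves by 0.3 kcal/mol. For the 533 pairs counted in this class, which 315 reactions make up, 0.7 kcal/mol is the median size of a barrier's move and 0.2 kcal/mol that of a gap's; eight of ten gaps move by 0.5 kcal/mol or less; of the 344 pairs whose gap is called in the gas phase, the order is kept in the conductor-like model of toluene by 320, turned round by none and too close to call for 24; this pair is one of those counted. Turning to a further pair of the class, the gap in the gas phase carries over to the conductor-like model of toluene as it is, within 0.5 kcal/mol in eight cases of ten; against a gap's 0.2 kcal/mol, a barrier's own median move is 0.7 kcal/mol: twice as much or more; how true the continuum model is lies outside these numbers. With 0.3 kcal/mol, the move of this pair's gap lies within the 0.5 kcal/mol that eight of ten keep; the pair's order holds: the methylthio member has the lower barrier in the gas phase and in the conductor-like model of toluene.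

How often such an estimate holds was counted on some computed cases of the class; for further cases it may hold less often.

The gas-phase barriers are better taken from ωB97M-V/def2-TZVP, which on the same geometries gives 22.3 kcal/mol for the methylthio member and 21.4 kcal/mol for the hydrogen member. By those values the two barriers are too close to rank. In toluene, by the same solvent shifts as above, they become 22.5 kcal/mol for the methylthio member and 21.9 kcal/mol for the hydrogen member, so there the two barriers are too close to rank.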